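Question: which bonds have to be made and broken in the step `C[C:9](C#N)=[N+:7]=[N-:1].C/[N:8]=[CH:2]/CC(F)(F)F>>C[C@@:9]1(C#N)[N:7]=[N:1][N:8](C)[C@@H:2]1CC(F)(F)F`, and what stands at the atoms that carry them?

The step drawn here, read from left to right, is a 1,3-dipolar cycloaddition of a diazo compound to an imine.

Answer: two bonds form, C9-C2 and N1-N8, and no pair of atoms bonded on the left-hand side ends up unbonded. C9-N7 drops to a single bond, and C2-N8 drops to a single bond. The left-hand molecule is a diazo compound: a chain of C9, N7 and N1, with the formal positive charge on N7 and the formal negative charge on the end atom N1. Its partner is an imine, with C2 and N8 joined by a double bond and drawn as the E isomer. The new bond C9-C2 joins a carbon bearing a methyl and a cyano group to a carbon bearing a hydrogen and a trifluoroethyl group. The new bond N1-N8 joins the end nitrogen of the diazo group to the imine nitrogen, which bears a methyl group. The product is one molecule with a five-membered ring of C9, N7, N1, N8 and C2, three nitrogens in a row, and no formal charges. C9 and C2 are stereocentres in the product, each drawn with a defined configuration.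

In this class two molecules become one; the level is B3LYP-D3(BJ)/def2-SVP in the gas phase, for geometries and harmonic frequencies too; for both reaction energies the reactant side's energy is taken off the product side's: a difference between the separate, relaxed molecules of the two sides; 298.15 K, every species an ideal gas at 1 atm. The electronic reaction energy of this step, -23.5 kcal/mol, becomes -4.4 kcal/mol in free energy: the correction amounts to +19.1 kcal/mol. By itself the entropy term is +16.0 kcal/mol: of two molecules' translation and rotation only one molecule's is left in the product; zero-point energy and thermal enthalpy make up the other +3.1 kcal/mol of the correction. Class aside, over 22,021 computed steps in which two molecules become one, none larger than 28 non-hydrogen atoms, the corrections have their median at +18.1 kcal/mol; +16.1 kcal/mol to +19.7 kcal/mol holds four in five; where no class is known, add 18.1 kcal/mol to the electronic reaction energy and keep a margin of 2.0 kcal/mol. That count is mostly of cycloadditions, though, and a whole class of any kind can lie outside its margin, often at about 15 kcal/mol. In this one class 68 steps are counted: median correction +18.6 kcal/mol, four fifths of them between +17.5 kcal/mol and +19.5 kcal/mol; the step told here stands inside that range. To estimate the reaction energy in free energy of a further step of this class, add 18.6 kcal/mol to its electronic reaction energy and allow 1.1 kcal/mol, that range's farthest reach from its median; such a margin covers the correction alone and says nothing of how accurate either reaction energy is. For this step the coarser estimate is -5.4 kcal/mol, the computed value -4.4 kcal/mol: 1.0 kcal/mol away, inside the coarser rule's margin of 2.0 kcal/mol. With the class known, -23.5 kcal/mol plus 18.6 kcal/mol comes to -4.9 kcal/mol, which leaves 0.5 kcal/mol to the computed -4.4 kcal/mol, inside the class's margin of 1.1 kcal/mol; on this step the class's rule is the closer of the two.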